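What can be read off the structures before any number is asked for? The small partner is formaldehyde, `[O:2]=[CH2:9]`: a carbonyl group whose carbon C9 bears two hydrogens and whose oxygen is O2. The other partner is `C[CH:8](C)[CH:1](O)O`. In it C8 carries two methyl groups and the hydrogen H8, and its neighbour C1 carries two hydroxyl groups and the hydrogen H1. The products are methanol, `[OH:2][CH3:9]`, and `C[C:8](C)=[C:1](O)O`. Two hydrogens therefore change hands. C9-H8 forms and O2-H1 forms. H8-C8 breaks and H1-C1 breaks. C1-C8 rises to a double bond, and C9-O2 drops to a single bond. The reacting atoms close a ring of six atoms at the transition state.

What would one expect from this alone? The forecaster reasoned that H8 would travel to the carbonyl carbon with hydride character, and it reasoned that the two methyl groups on C8 would support the positive charge left there. The forecaster thought that H1 would go to the oxygen as a proton, but it thought that a hydrogen on the diol carbon would become acidic only once the oxygen had grown alkoxide-like. It therefore expected the change at C9-H8 to come before that at H1-C1, and it expected a path in two distinguishable stages. The forecaster judged that the products should lie above the reactant complex, so the transition state should be late. The forecaster argued that a double hydrogen transfer through such a ring would be costly, and it expected the diol carbon to ease the cost only somewhat.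

Before any value can be weighed, what do the words mean? On the bonds, the charges are IAO charges and the bond orders are of Wiberg's kind, in the IAO basis. On the energies, barriers are counted from the complex of the two partners; unless something else is named they are given in electronic energy, in the gas phase, at B3LYP-D3(BJ)/def2-SVP.

Where do the four bonds to hydrogen stand at the top of the path? In the calculation, at 69% of the stretch of the path in which the bonds change the electronic energy at B3LYP-D3(BJ)/def2-SVP in the gas phase is 47.2 kcal/mol above the complex of the two partners, with C9-H8 at 1.27 Å (bond order 0.58), O2-H1 at 1.26 Å (0.41), H8-C8 at 1.47 Å (0.36), H1-C1 at 1.30 Å (0.48). How high is that as a barrier? The optimised structures yield a 47.2 kcal/mol barrier in electronic energy above the complex of the two partners at B3LYP-D3(BJ)/def2-SVP in the gas phase. The second level of theory, on the same geometries, returns a 55.6 kcal/mol barrier in electronic energy above the complex of the two partners at ωB97M-V/def2-TZVP//B3LYP-D3(BJ)/def2-SVP in the gas phase. Regarding the height, the blind forecast of 45.0 kcal/mol for the barrier in electronic energy above the complex of the two partners at B3LYP-D3(BJ)/def2-SVP in the gas phase came out 2.2 kcal/mol too low.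

How is the position of this saddle point to be judged? The blind forecast that the transition state would be late does not hold: judged by how far the bond changes have come, the transition state is central.

Which bond moves when? For the two bonds that break, along the path H8-C8 and H1-C1 change together. Now the sequence of hydride and proton. The blind forecast that C9-H8 would change before H1-C1 along the path has the numbers leaning in its favour: the bond orders at the top of the path put C9-H8 ahead, though not by enough on every measure for a firm call. And the shape of the path as a whole: the forecast that the path would run in two stages does not hold: along the path the bonds change in one stage.

What remains to be looked at is the product end, where H8 and H1 sit on their new atoms: at 98% of the stretch of the path in which the bonds change the electronic energy at B3LYP-D3(BJ)/def2-SVP in the gas phase is 24.5 kcal/mol above the complex of the two partners, with C9-H8 at 1.11 Å (bond order 0.90), O2-H1 at 0.98 Å (0.79), H8-C8 at 1.85 Å (0.06), H1-C1 at 1.76 Å (0.08).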